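In `CC(=O)O[C@H]1C(C)(C)[C@@H:9]2[CH:3]=[CH:8][C@H:7]1[C:4](=O)[O:2]2>>O=[C:4]=[O:2].CC(=O)O[C@H]1C(C)(C)[CH:9]=[CH:3][CH:8]=[CH:7]1` two bonds have to break, C7-C4 and C9-O2, and no new bond has to be made between atoms that were apart. The rest is a reshuffling of the bonds that stay. C7-C8 rises to a double bond, C3-C9 rises to a double bond, and C8-C3 drops to a single bond. O2-C4 rises to a double bond in the carbon dioxide that leaves. As drawn, from left to right, this step is a retro-Diels-Alder loss of carbon dioxide from the bicyclic adduct of a 2-pyrone and an alkene. What stays behind is a six-membered ring with two carbon-carbon double bonds, and the carbon with the acetate group and the carbon with the two methyl groups keep their groups throughout.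

As someone who plans routes, I have three questions. How high is the saddle point between these two sides? Does the step give energy back or cost energy? How far does each number differ from one level to the next?

The saddle point and the minima on both sides were optimised at B3LYP-D3(BJ)/def2-SVP, and every other level in this account is a single point on those geometries. What follows is electronic energy at B3LYP-D3(BJ)/def2-SVP in the gas phase wherever nothing else is named, with each barrier counted from the reactant at its lowest located minimum. I start with the level of the geometries themselves. The climb to the saddle point comes out as a 31.7 kcal/mol barrier in electronic energy above the reactant at its lowest located minimum at B3LYP-D3(BJ)/def2-SVP in the gas phase. For the whole step the calculation has a reaction energy in electronic energy between the separate, relaxed molecules of the two sides at B3LYP-D3(BJ)/def2-SVP in the gas phase that comes to -2.6 kcal/mol.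

Keeping those geometries, I turn to the single points. The step now carries a 29.3 kcal/mol barrier in electronic energy above the reactant at its lowest located minimum at B3LYP-D3(BJ)/def2-TZVP//B3LYP-D3(BJ)/def2-SVP in the gas phase. Set against B3LYP-D3(BJ)/def2-SVP, B3LYP-D3(BJ)/def2-TZVP//B3LYP-D3(BJ)/def2-SVP lowers the barrier, counted from the reactant at its lowest located minimum, by 2.4 kcal/mol, both in electronic energy in the gas phase. The balance of the whole step is a reaction energy in electronic energy between the separate, relaxed molecules of the two sides at B3LYP-D3(BJ)/def2-TZVP//B3LYP-D3(BJ)/def2-SVP in the gas phase that comes to -9.7 kcal/mol.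

Two further single points come next. The saddle point now shows a 38.6 kcal/mol barrier in electronic energy above the reactant at its lowest located minimum at M06-2X/6-311+G(d,p)//B3LYP-D3(BJ)/def2-SVP in the gas phase. Set against B3LYP-D3(BJ)/def2-SVP, M06-2X/6-311+G(d,p)//B3LYP-D3(BJ)/def2-SVP raises the barrier, counted from the reactant at its lowest located minimum, by 6.9 kcal/mol, both in electronic energy in the gas phase. The balance for the step is a reaction energy in electronic energy between the separate, relaxed molecules of the two sides at M06-2X/6-311+G(d,p)//B3LYP-D3(BJ)/def2-SVP in the gas phase that comes to -1.2 kcal/mol. The second of the two gives a 39.1 kcal/mol barrier in electronic energy above the reactant at its lowest located minimum at M06-2X/def2-TZVP//B3LYP-D3(BJ)/def2-SVP in the gas phase. Set against B3LYP-D3(BJ)/def2-SVP, M06-2X/def2-TZVP//B3LYP-D3(BJ)/def2-SVP raises the barrier, counted from the reactant at its lowest located minimum, by 7.4 kcal/mol, both in electronic energy in the gas phase. On the same pair of sides it has a reaction energy in electronic energy between the separate, relaxed molecules of the two sides at M06-2X/def2-TZVP//B3LYP-D3(BJ)/def2-SVP in the gas phase that comes to -2.3 kcal/mol.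

Two single points remain. The calculation here has a 37.1 kcal/mol barrier in electronic energy above the reactant at its lowest located minimum at PBE0-D3(BJ)/def2-SVP//B3LYP-D3(BJ)/def2-SVP in the gas phase. Set against B3LYP-D3(BJ)/def2-SVP, PBE0-D3(BJ)/def2-SVP//B3LYP-D3(BJ)/def2-SVP raises the barrier, counted from the reactant at its lowest located minimum, by 5.4 kcal/mol, both in electronic energy in the gas phase. For the whole step this comes with a reaction energy in electronic energy between the separate, relaxed molecules of the two sides at PBE0-D3(BJ)/def2-SVP//B3LYP-D3(BJ)/def2-SVP in the gas phase that comes to 4.9 kcal/mol. The final single point gives a 35.4 kcal/mol barrier in electronic energy above the reactant at its lowest located minimum at PBE0-D3(BJ)/def2-TZVP//B3LYP-D3(BJ)/def2-SVP in the gas phase. Set against B3LYP-D3(BJ)/def2-SVP, PBE0-D3(BJ)/def2-TZVP//B3LYP-D3(BJ)/def2-SVP raises the barrier, counted from the reactant at its lowest located minimum, by 3.7 kcal/mol, both in electronic energy in the gas phase. The step closes at a reaction energy in electronic energy between the separate, relaxed molecules of the two sides at PBE0-D3(BJ)/def2-TZVP//B3LYP-D3(BJ)/def2-SVP in the gas phase that comes to -0.4 kcal/mol.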